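The benzyl member `c1ccc(C[C:8]2=[CH:7][CH:4]=[CH:5][CH2:9][S:3]2)cc1>>c1ccc(C[C:8](=[S:3])/[CH:7]=[CH:4]\[CH:5]=[CH2:9])cc1` and the methoxycarbonyl member `COC(=O)[C:8]1=[CH:7][CH:4]=[CH:5][CH2:9][S:3]1>>COC(=O)[C:8](/[CH:7]=[CH:4]\[CH:5]=[CH2:9])=[S:3]`. Read from left to right, both reactions drawn here are of one class: each is a six-electron ring opening of a 2H-thiopyran, in which the bond from sulfur to the saturated ring carbon breaks, to an open-chain thiocarbonyl compound with a cis middle double bond.

What stays the same in the benzyl member and the methoxycarbonyl member is the ring: six atoms, one sulfur and five carbons. Walking round it from sulfur, we meet S3, C8, C7, C4, C5 and C9, and C9 is the methylene carbon that closes back onto S3. The starting molecule has its two double bonds at C7-C8 and C5-C4. In both reactions S3-C9 breaks, and no bond forms between atoms that were apart. Along the chain, S3-C8 rises to a double bond, C4-C7 rises to a double bond and C9-C5 rises to a double bond, while C7-C8 drops to a single bond and C5-C4 drops to a single bond. The one group that changes sits on C8. In the benzyl member a methylene links a phenyl ring to C8; in the methoxycarbonyl member the carbonyl carbon of a methyl ester is bonded straight to C8. C8 is itself a reacting atom, bonded to S3, the sulfur that loses C9. Each product is an open chain with the group still on C8, the thiocarbonyl S3-C8 at one end and a methylene end at C9.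

Both kinds of energy rest on the geometries computed at B3LYP-D3(BJ)/def2-SVP, and the harmonic frequencies are computed there too; the two barriers have one kind of zero: the reactant at its lowest located minimum; a gap is called only where it is larger than 1.0 kcal/mol; the barriers are told at B3LYP-D3(BJ)/def2-SVP, in the gas phase, all of them; 298.15 K and 1 atm, ideal gas, are the conditions of the free energies.

In electronic energy the barrier is 25.5 kcal/mol for the benzyl member and 28.5 kcal/mol for the methoxycarbonyl member; the gap is 3.0 kcal/mol, and the lower barrier is the benzyl member's.

The barriers in free energy are 24.4 kcal/mol for the benzyl member and 26.8 kcal/mol for the methoxycarbonyl member; between the two lies a gap of 2.4 kcal/mol, the benzyl member being the lower.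

With the change of the kind of energy the benzyl member's barrier moves by -1.1 kcal/mol and the methoxycarbonyl member's by -1.7 kcal/mol; the gap, the methoxycarbonyl member's barrier less the benzyl member's, goes from +3.0 kcal/mol to +2.4 kcal/mol: a move of 0.6 kcal/mol.

Over 263 counted pairs, made of 242 reactions of this class, a gap moves by 0.2 kcal/mol in the median where a barrier moves by 1.6 kcal/mol (sizes alone), and by 0.7 kcal/mol or less in eight pairs of ten; where the gap is called in electronic energy, in 160 pairs, the order holds in free energy in 150, turns in none and is too close to call in 10; this pair is one of those counted.

Should a further pair of this class come up, the gap in free energy is usually found within 0.7 kcal/mol of the gap in electronic energy; a barrier by itself moves by 1.6 kcal/mol in the median, at least twice as far as a gap (0.2 kcal/mol); these numbers leave aside how near the harmonic treatment comes to the truth.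

For this pair the gap's move is 0.6 kcal/mol: within the 0.7 kcal/mol of eight in ten; the pair's order holds: the benzyl member has the lower barrier in electronic energy and in free energy.

How often such an estimate holds was counted on some computed cases of the class; for further cases it may hold less often.

The electronic barriers are better taken from ωB97M-V/def2-TZVP, which on the same geometries gives 33.3 kcal/mol for the benzyl member and 35.8 kcal/mol for the methoxycarbonyl member.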